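A: Start at the reactant end of the path, with the step as drawn: `C[C:3]1=[C:7](c2ncco2)[CH2:1][O:8][S@:9](=O)[CH2:6]1>>C[C:3]([C:7](c1ncco1)=[CH2:1])=[CH2:6].O=[S:9]=[O:8]`.

B: What is in the ring on the left?

A: Six atoms: C3, C7, C1, O8, S9 and C6. C3 and C7 share the double bond. C3 carries a methyl group, C7 carries the oxazole ring, and S9 carries a second oxygen outside the ring. C1 is a methylene carbon bonded to O8, and C6 is a methylene carbon bonded to S9.

B: And the name of the step?

A: As drawn, from left to right, this step is a retro-hetero-Diels-Alder loss of sulfur dioxide from a sultine to a diene.

B: Which bonds must change between the two sides?

A: Two bonds break, C6-S9 and C1-O8. That frees S9 with its two oxygens as the second species on the right. On the carbon side, C6-C3 rises to a double bond, C7-C1 rises to a double bond, and C3-C7 drops to a single bond. On the sulfur side, O8-S9 rises to a double bond. The methyl group stays on C3 and the oxazole ring stays on C7.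

B: What conventions do the numbers carry?

A: To begin with, what follows is electronic energy at B3LYP-D3(BJ)/def2-SVP in the gas phase, with each barrier counted from the minimum at the reactant end of the path, wherever nothing else is named. Alongside that, bond orders are Wiberg bond orders in the IAO basis and charges are IAO charges.

B: Three questions, then. How high is the barrier? How far have the two breaking bonds come at the transition state? And where does the transition state lie?

A: 44% of the stretch of the path in which the bonds change lies before the transition state. Take C6-S9 and C1-O8 there. 44% into the stretch of the path in which the bonds change, the electronic energy at B3LYP-D3(BJ)/def2-SVP in the gas phase stands at 19.6 kcal/mol above the minimum at the reactant end of the path; C6-S9 is 2.38 Å long (bond order 0.36), C1-O8 is 1.96 Å long (0.40).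

B: And the height of the barrier?

A: In the calculation the climb comes out as a barrier of 19.6 kcal/mol at B3LYP-D3(BJ)/def2-SVP in the gas phase, in electronic energy, above the minimum at the reactant end of the path. Beside it stands a barrier of 24.9 kcal/mol at ωB97M-V/def2-TZVP//B3LYP-D3(BJ)/def2-SVP in the gas phase, in electronic energy, above the minimum at the reactant end of the path.

B: How far have the two breaking bonds come there?

A: At the transition state the two breaking bonds stand, on average, at 58% of their change in bond order; under 40% counts as early and over 60% as late, so it is central; the per cent of the stretch measures something else, the place on the way. Along the path the bonds change in one stage.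

B: And past the transition state, where do C6-S9 and C1-O8 stand?

A: 75% into the stretch of the path in which the bonds change, the electronic energy at B3LYP-D3(BJ)/def2-SVP in the gas phase stands at 14.8 kcal/mol above the minimum at the reactant end of the path; C6-S9 is 2.61 Å long (bond order 0.16), C1-O8 is 2.38 Å long (0.10). The point at 75% of that stretch is not the path's end: its energy stands 7.2 kcal/mol above the minimum at the product end of the path. The calculation gives a 7.6 kcal/mol reaction energy at B3LYP-D3(BJ)/def2-SVP in the gas phase, in electronic energy, between the minima at the two ends of the path.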